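Student: How high is the barrier of this step, and what do the reacting bonds look like at its transition state?

Tutor: Let us begin with the drawn structures, because everything else comes from them. The reaction is `c1ccnc(c1N)C(N1CCC2(CC1)CC[N:9](Cc1c3c(ccc1)CC(O3)(C)C)[CH2:2]C2)=O.O=C1c2c(C([N:4]1[O:1])=O)cccc2>>CC1(C)Cc2cccc(c2O1)C[N:9]1CCC2(CCN(C(=O)c3ncccc3N)CC2)C[CH:2]1.c1cccc2C([N:4]([OH:1])C(=O)c12)=O`. The reaction is a hydrogen atom transfer to the phthalimide N-oxyl radical. On the left, the substrate has two six-membered saturated rings that share one carbon, and each ring holds a nitrogen. Now look at the reacting atoms. C2 is a ring carbon bonded directly to N9, and N9 also carries the methylene group that ties it to the benzene ring. In the phthalimide oxyl, O1 sits on N4, and N4 stands between the two carbonyl groups. Comparing the two sides of the drawing, H2-O1 forms and C2-H2 breaks.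

Two questions open up. How far apart are H2 and its two neighbours at the transition state? And what do the bonds next to the reacting atoms do, given that both are drawn single on each side?

Take H2 first. The optimised structure shows an H2-O1 length of 1.48 Å and C2-H2 at 1.20 Å at the saddle point. For comparison, the substrate has C2-H2 of length 1.10 Å in the path's first minimum, and the product side has H2-O1 at 1.00 Å at the end of the path.

Next, look beside C2, where the computation finds an N9-C2 distance of 1.45 Å at the path's reactant end, N9-C2 at 1.40 Å in the transition state and N9-C2 at 1.38 Å at the product end of the path. On the other partner, the computed structures show an N4-O1 distance of 1.25 Å in the path's first minimum, N4-O1 at 1.31 Å in the transition state and N4-O1 at 1.36 Å at the product end of the path.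

Now for the energies: gas-phase free energy (298 K and 1 atm, low modes treated after Grimme) is meant, counted from the complex of the two partners. Energies and geometries were taken from OrbMol v2, which is a neural network potential. The potential imitates ωB97M-V with def2-TZVPD. A small network taught on like steps at the potential's target DFT level corrected the electronic energies. This step faces a 7.9 kcal/mol barrier. A single arrangement and conformer of the partners was followed, and a lower one may exist.

Where does the step finish? For the products, the calculation shows an energy change of -1.7 kcal/mol from start to end of the path, the products staying together as one complex. Thermal terms stem from the uncorrected potential.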